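Looking at `C[C@@H:8]1[CH:2]=[C:1](c2ccc(F)cc2)[CH2:9][N:6]=[N:3]1>>C/[CH:8]=[CH:2]\[C:1](c1ccc(F)cc1)=[CH2:9].[N:6]#[N:3]`, which bonds have to be made and broken, and what is left at the end?

The step drawn here, read from left to right, is a retro-Diels-Alder loss of dinitrogen from a 3,6-dihydropyridazine to a diene. C8-N3 and C9-N6 are the two bonds that break. Among the atoms unbonded in the reactant, no new bond forms. C8-C2 rises to a double bond, and C1-C9 rises to a double bond. C2-C1 drops to a single bond. N6-N3 rises to a triple bond. The reactant `C[C@@H:8]1[CH:2]=[C:1](c2ccc(F)cc2)[CH2:9][N:6]=[N:3]1` is a six-membered ring with two adjacent nitrogens, and neither nitrogen carries a substituent. C8 carries a methyl group and one hydrogen and is a stereocentre; C9 is a methylene carbon, C2 bears one hydrogen, and C1 bears a para-fluorophenyl group. One product is the diene `[CH2:9]=[C:1](/[CH:2]=[CH:8]\C)c1ccc(F)cc1`, an open chain with the methyl group and C1 cis across C8-C2 and with C9 as a terminal methylene. The other product is dinitrogen, `[N:6]#[N:3]`, made of N6 and N3.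

Barriers are told in electronic energy, at B3LYP-D3(BJ)/def2-SVP; nothing was optimised in a solvent model: the gas-phase geometries are kept, and the energy in such a model is computed on them as they are; barriers are heights above the reactant at its lowest located minimum. For this step the calculation gives a barrier of 14.4 kcal/mol in the gas phase and of 15.6 kcal/mol in a conductor-like polarizable continuum model of toluene, and the shift is +1.2 kcal/mol. With 345 steps of this class counted, eight of ten shifts lie from +0.5 kcal/mol to +1.2 kcal/mol, around a median of +1.0 kcal/mol; this step belongs to those counted and lies at the upper edge of that span. With a further step of the class in view, the barrier in the gas phase plus 1.0 kcal/mol serves as the estimate of the one in the conductor-like model of toluene; that estimate has a margin of 0.5 kcal/mol (so far does the span reach from its median); what the margin covers is the shift's spread among the counted steps, not a model's error. This step's barrier by the rule is 14.4 kcal/mol plus 1.0 kcal/mol, which is 15.4 kcal/mol; the barrier computed in the conductor-like model of toluene is 15.6 kcal/mol, so that 0.2 kcal/mol lies between the two, inside the margin; had nothing been added, 1.2 kcal/mol would lie between the two.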